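The reactant `C[C@]1(C(F)(F)F)C[C@@H:8]2[CH:2]=[N:5][C@@:6]1(C)[N:9]=[N:1]2` carries a methyl group on C6 and one hydrogen on C8, and these two carbons are its bridgeheads. C6 is also bonded to N5, to N9 and to an unlabelled quaternary ring carbon. That neighbour of C6 bears a second methyl group and a trifluoromethyl group. C8 is also bonded to C2, to N1 and to an unlabelled methylene group, and this methylene group is the link to the quaternary carbon. Three bridges of two atoms each therefore run between C6 and C8: the doubly bonded pair N9 and N1, the doubly bonded pair N5 and C2, and the pair made of the quaternary carbon and the methylene group. The reactant has three stereocentres: C6, C8 and the quaternary carbon. In the reaction, C6-N9 and N1-C8 break, and N9-N1 rises to a triple bond, so the nitrogen bridge leaves as dinitrogen, `[N:1]#[N:9]`. In the ring that remains, C6-N5 rises to a double bond, C2-N5 drops to a single bond and C8-C2 rises to a double bond. The product `C[C:6]1=[N:5][CH:2]=[CH:8]C[C@]1(C)C(F)(F)F` is a six-membered ring made of N5, C6, the quaternary carbon, the methylene group, C8 and C2. The methyl group on C6 stays there, and C6 now stands between N5 and the quaternary carbon. The quaternary carbon keeps its methyl and trifluoromethyl groups and is the one stereocentre of the product. The methylene group lies between the quaternary carbon and C8, while C8 and C2 each carry one hydrogen. As drawn, this reaction is a retro-Diels-Alder loss of dinitrogen from the bicyclic adduct of an azine and an alkene; a card of that class is counted over 40 such reactions that we have computed ourselves, each with a path that joins its two ends; all of them start from the adduct of a 1,2,4-triazine and a 1,1-disubstituted alkene. Energies are electronic energies at ωB97M-V/def2-TZVP//B3LYP-D3(BJ)/def2-SVP in the gas phase; a barrier counts from the minimum at the reactant end of the path. On the card the middle eight tenths of the barriers run from 9.3 kcal/mol to 11.2 kcal/mol, around a median of 10.2 kcal/mol. With each member left out in turn, the median of the others misses its barrier by 0.7 kcal/mol on the mean and comes within two kcal/mol for 100% of them. Made without this reaction, the estimate is 10.3 kcal/mol. Computed for this reaction itself, the barrier is 9.6 kcal/mol. This barrier lies inside the span in which eight of ten of the card's barriers lie. The estimate missed by 0.7 kcal/mol, too high; that is about as large as the card's mean error of 0.7 kcal/mol. At the saddle point, C6-N9 measures 1.80 Å to 1.87 Å in eight of ten of the card's reactions, 1.82 Å by the card's estimate and 1.81 Å in the calculation; N1-C8 measures 1.77 Å to 1.84 Å in eight of ten of the card's reactions, 1.82 Å by the card's estimate and 1.82 Å in the calculation. As judged by how far its bonds have changed, the saddle point is early.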